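`CO[C:5](C)=[C:7]=O.FC(F)[CH:2]=[O:4]>>CO[C@@:5]1(C)[C:7](=O)[O:4][C@H:2]1C(F)F`

`CC[C:5](C)=[C:7]=O.FC(F)[CH:2]=[O:4]>>CC[C@@:5]1(C)[C:7](=O)[O:4][C@H:2]1C(F)F`

Read from left to right, both reactions drawn here are of one class: each is a [2+2] cycloaddition of a ketene with a carbonyl compound to a beta-lactone.

In the methoxy member and the ethyl member alike, the partner of the ketene is one molecule: an aldehyde whose carbonyl carbon C2 carries a hydrogen and a difluoromethyl group and is doubly bonded to O4. The ketene in each case is a cumulated chain in which C5 is doubly bonded to C7 and C7 is doubly bonded to its oxygen; C5 also carries a methyl group. The bond changes are common to both members. C5-C2 forms between the substituted ketene carbon and the aldehyde carbon, and C7-O4 forms between the carbon that carries the ketene oxygen and the aldehyde oxygen. C5-C7 drops to a single bond, and C2-O4 drops to a single bond. The one group that is changed is the second substituent on C5: a methoxy group, bound through its oxygen, in the methoxy member, and an ethyl group, bound through its methylene carbon, in the ethyl member. It sits directly on C5, an end of the new bond C5-C2. Each product is a beta-lactone, with a four-membered ring of three carbons and one oxygen. In it, C7 keeps its oxygen as a carbonyl group, C2 bears the difluoromethyl group, and C5 bears the methyl group and the changed group.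

Every barrier below is an electronic energy at B3LYP-D3(BJ)/def2-SVP; the zero of both barriers is the separated molecules; a gap is called only where it is larger than 1.0 kcal/mol; both media use one set of geometries, optimised in the gas phase.

In the gas phase, the methoxy member has a barrier of 14.8 kcal/mol and the ethyl member one of 18.3 kcal/mol: the two lie 3.5 kcal/mol apart, and the methoxy member has the lower barrier.

In a conductor-like polarizable continuum model of toluene the calculation gives 15.3 kcal/mol for the methoxy member and 17.4 kcal/mol for the ethyl member: the methoxy member has the lower barrier, by 2.1 kcal/mol.

From the gas phase to the conductor-like model of toluene the methoxy member's barrier moves by +0.5 kcal/mol and the ethyl member's by -0.9 kcal/mol: the gap (the ethyl member's barrier less the methoxy member's) goes from +3.5 kcal/mol to +2.1 kcal/mol and so moves by 1.4 kcal/mol.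

For the 458 pairs counted in this class, which 356 reactions make up, barriers move by 0.5 kcal/mol in the median, gaps by 0.3 kcal/mol, each taken without its sign; in eight of ten pairs the gap moves by 0.7 kcal/mol at most; where the gap is called in the gas phase, in 335 pairs, the order holds in the conductor-like model of toluene in 318, turns in none and is too close to call in 17; this pair is among those counted.

As for a further pair of this class, the gap in the conductor-like model of toluene is usually found within 0.7 kcal/mol of the gap in the gas phase; a single barrier moves further, though by less than twice as much: 0.5 kcal/mol in the median against 0.3 kcal/mol; these numbers leave aside how near the continuum model comes to the truth.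

Here the gap moves by 1.4 kcal/mol, which is beyond the allowance of 0.7 kcal/mol; the pair's order holds: the methoxy member has the lower barrier in the gas phase and in the conductor-like model of toluene.

How often such an estimate holds was counted on some computed cases of the class; for further cases it may hold less often.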